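`CC(C)(C)[C:5]1=[CH:1][CH2:4][CH2:6]1>>CC(C)(C)[C:5]([CH:1]=[CH2:4])=[CH2:6]`

`C[Si](C)(C)[C:5]1=[CH:1][CH2:4][CH2:6]1>>C[Si](C)(C)[C:5]([CH:1]=[CH2:4])=[CH2:6]`

Each of the two reactions drawn here, read from left to right, is an electrocyclic ring opening of a cyclobutene.

Same core in the tert-butyl member and the trimethylsilyl member: a cyclobutene, a four-membered all-carbon ring with one double bond. Going round the ring: C5 is double-bonded to C1, C1 carries one hydrogen and is joined to the methylene C4, C4 is joined to the methylene C6, and C6 is bonded back to C5. In both reactions C4-C6 breaks. No new bond forms. C1-C5 drops to a single bond, C4-C1 rises to a double bond, and C5-C6 rises to a double bond. The one change sits on C5: a tert-butyl group in the tert-butyl member, a trimethylsilyl group in the trimethylsilyl member. C5 is a carbon of the ring double bond and is directly bonded to C6, an end of the breaking bond; the group stands on neither end. Each product is an open-chain diene with C4 and C6 as terminal methylenes and the group on the inner carbon C5.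

For either member a barrier is the height above the reactant at its lowest located minimum; the level and the medium stay the same throughout: B3LYP-D3(BJ)/def2-SVP, in the gas phase; no lower barrier is named where the two lie within 1.0 kcal/mol; both kinds of energy are computed on one set of geometries, optimised at B3LYP-D3(BJ)/def2-SVP, with the harmonic frequencies from there; 298.15 K and 1 atm, ideal gas, are the conditions of the free energies.

In electronic energy one finds a barrier of 36.9 kcal/mol for the tert-butyl member and of 35.5 kcal/mol for the trimethylsilyl member, a gap of 1.4 kcal/mol with the trimethylsilyl member as the lower.

The tert-butyl member comes to a barrier of 35.1 kcal/mol in free energy, the trimethylsilyl member to one of 33.7 kcal/mol, a gap of 1.4 kcal/mol with the trimethylsilyl member as the lower.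

With the change of the kind of energy the tert-butyl member's barrier moves by -1.8 kcal/mol and the trimethylsilyl member's by -1.8 kcal/mol: taken as the trimethylsilyl member's barrier less the tert-butyl member's, the gap is -1.4 kcal/mol before the change and after, the same to the tenth.

For the 177 pairs counted in this class, which 120 reactions make up, the sizes of the moves have these medians: 1.7 kcal/mol for a barrier, 0.4 kcal/mol for a gap; for eight of ten gaps the move is 0.7 kcal/mol or less; where the gap is called in electronic energy, in 110 pairs, the order holds in free energy in 100, turns in none and is too close to call in 10; the count takes in this pair too.

Turning to a further pair of the class, carry the gap over from electronic energy to free energy unchanged and allow 0.7 kcal/mol, which covers eight cases of ten; against a gap's 0.4 kcal/mol, a barrier's own median move is 1.7 kcal/mol: twice as much or more; these numbers are on the change of the kind of energy alone, not on how true the harmonic treatment is.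

Here the gap moves by 0.0 kcal/mol, which is within the allowance of 0.7 kcal/mol; and the order stands: the lower barrier is the trimethylsilyl member's in electronic energy and in free energy.

How often such an estimate holds was counted on some computed cases of the class; for further cases it may hold less often.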